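Which groups sit on the reacting atoms? The reaction as drawn is `N#C[C@H:9]1[C:2](=O)[CH:5]=[C:6]1c1ccoc1>>N#C/[CH:9]=[C:6](/c1ccoc1)[CH:5]=[C:2]=O`. C9 carries a cyano group and one hydrogen and is a stereocentre, C2 is a carbonyl carbon, C5 carries one hydrogen, and C6 carries a furan ring.

The step drawn here, read from left to right, is an electrocyclic ring opening of a cyclobutenone to a vinylketene.

How are these atoms joined in the reactant? Four carbons make up the ring of `N#C[C@H:9]1[C:2](=O)[CH:5]=[C:6]1c1ccoc1`: C2 is bonded to C5 and C9, C5 is double-bonded to C6, and C6 is bonded to C9.

Which bonds change? C2-C9 breaks, and the ring opens to a chain. C2-C5 rises to a double bond, C6-C9 rises to a double bond, and C5-C6 drops to a single bond.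

What does each end of the chain bear in the product? In `N#C/[CH:9]=[C:6](\[CH:5]=[C:2]=O)c1ccoc1`, C2 now has two neighbours, C5 and its oxygen, as the carbon of the ketene unit. C9 stands at the other end with its cyano group and hydrogen and is no longer a stereocentre.

Geometries from B3LYP-D3(BJ)/def2-SVP; on them electronic energies in the gas phase, barriers from the minimum at the reactant end of the path. At M06-2X/def2-TZVP this step's barrier is 23.6 kcal/mol, at ωB97M-V/def2-TZVP 24.1 kcal/mol: a move by +0.5 kcal/mol. For that change the class's median is +0.9 kcal/mol over 96 steps computed alike; eight of ten lie between +0.6 kcal/mol and +1.5 kcal/mol; this step lies under the lower end of that span. The barrier at ωB97M-V/def2-TZVP of a next step computed alike is estimated by its barrier at M06-2X/def2-TZVP with the class's median added, give or take 0.6 kcal/mol: eight of ten or more of the counted steps lay inside. Left as it stands, this step's 23.6 kcal/mol at M06-2X/def2-TZVP lies 0.5 kcal/mol from its barrier at ωB97M-V/def2-TZVP; once the median is added the distance is 0.4 kcal/mol (the sum: 24.5 kcal/mol): within the allowance; the allowance is the longer of the span's two sides from the median, so a step beyond the end nearer the median can still lie within the allowance. This step is itself among the 96 steps counted.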